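`CC(O)(O)[NH:6][C:7](=O)[CH3:8]`

The ring of reacting atoms at the saddle point has four members in this step, N6, H6, C8 and C7: `CC(O)(O)[NH:6][C:7](=O)[CH3:8]>>CC(O)(O)[N:6]=[C:7]=O.[CH4:8]`. The bonds that change in this step: a carbon-hydrogen bond forms, a carbon-carbon bond breaks, a hydrogen-nitrogen bond breaks and a carbon-nitrogen single bond becomes a double bond; the members of its class, steps that start from one molecule, drawn from two public data sets and recomputed here, share this pattern. The sorting looks at the changing bonds and at which of them share an atom, at nothing beyond in the molecule; the members hold up to 9 non-hydrogen atoms.

The starting molecule, `[CH3:8][C:7](=O)[NH:6]C(C)(O)O`, is an amide. Its nitrogen, N6, bears three partners: the hydrogen H6, the carbonyl carbon C7, and a carbon that carries a methyl group and two hydroxyl groups. C7 bears N6, a doubly bonded oxygen and the methyl carbon C8, which has three hydrogens of its own. H6 and C8 therefore stand on the two ends of the N6-C7 bond, one on each end. In the step, H6 passes from nitrogen to carbon: N6-H6 breaks and C8-H6 forms. C8-C7 breaks as well, and the methyl carbon C8 leaves the amide with H6 on it. N6-C7 rises to a double bond. One molecule gives two. The larger product, `CC(O)(O)[N:6]=[C:7]=O`, is an isocyanate: N6 now has a double bond to C7, and C7 bears only N6 and its oxygen, with a double bond to each. The smaller product, `[CH4:8]`, is methane, made of C8 and four hydrogens, H6 among them.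

Measured from the minimum at the reactant end of the path, the two barriers share one level, B3LYP-D3(BJ)/def2-SVP in the gas phase, which also gave geometries and harmonic frequencies; in this class one molecule passes through the saddle point. The energy that vibrations keep at absolute zero, the zero-point energy, differs between starting point and saddle point: that difference is added to the electronic barrier. -6.1 kcal/mol: that is the correction of this step, whose barrier is 88.6 kcal/mol in electronic energy and 82.5 kcal/mol with zero-point energy. Over 163 counted steps of the class: a median correction of -5.1 kcal/mol, -6.6 kcal/mol to -3.5 kcal/mol for four in five; this step's correction lies inside that range. With 5.1 kcal/mol taken off, the electronic barrier met the barrier with zero-point energy within 1.6 kcal/mol in at least four of five counted steps; the same serves for a further step of the class. Here: 83.5 kcal/mol with the median correction, 82.5 kcal/mol by the calculation: 1.0 kcal/mol apart, inside the margin.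

How often such an estimate holds was counted on some computed cases of the class; for further cases it may hold less often.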